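`COC(=O)C[C:5]#[N+:1][S-:2].C1CC1[CH:9]=[CH2:7]>>COC(=O)C[C:5]1=[N:1][S:2][CH2:7][C@@H:9]1C1CC1`

`COC(=O)C[C:5]#[N+:1][S-:2].CO[CH:9]=[CH2:7]>>COC(=O)C[C:5]1=[N:1][S:2][CH2:7][C@@H:9]1OC`

Taken from left to right as drawn, the one reaction is a 1,3-dipolar cycloaddition of a nitrile sulfide to an alkene and so is the other.

The single change between the two structures is the group on C9: a cyclopropyl ring in the cyclopropyl member, a methoxy group in the methoxy member. The left-hand side of each reaction holds two separate molecules. One of them, the nitrile sulfide, is common to both members: C5 carries a triple bond to N1, N1 bears a formal positive charge, and S2, attached to N1, bears a formal negative charge. The other is an alkene with the double bond C9-C7, and C7 is its methylene end. The right-hand side of each reaction is a single molecule with a five-membered ring and no formal charges. The ring holds C5, N1, S2, C7 and C9. Two bonds form, C5-C9 and S2-C7. What is gone is one bond of the triple bond C5-N1, which stands as a double bond on the right-hand side, and one bond of the double bond C9-C7, which drops to a single bond. The varied group sits directly on C9, an atom whose bonds change: on the left-hand side it is attached to an alkene carbon, on the right-hand side to a ring carbon bonded to C5 and C7.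

In the solvent model no structure is relaxed again: reactants and products stand as optimised in the gas phase; lower means further towards the negative; at 1.0 kcal/mol or less apart, two reaction energies are too close to call; neither the kind of energy nor the level changes: each number is an electronic reaction energy at B3LYP-D3(BJ)/def2-SVP; for both members the reaction energy is taken between the separate, relaxed molecules of the two sides, right-hand side less left-hand side.

For the reaction energy in the gas phase the calculation returns -47.7 kcal/mol for the cyclopropyl member and -43.4 kcal/mol for the methoxy member; the two differ by 4.3 kcal/mol, with the cyclopropyl member the lower.

Taken in a conductor-like polarizable continuum model of toluene, the reaction energy is -45.5 kcal/mol in the cyclopropyl member's case and -41.3 kcal/mol in the methoxy member's; the cyclopropyl member's reaction energy is the lower of the two, by 4.2 kcal/mol.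

The methoxy member's reaction energy less the cyclopropyl member's equals the energy of an exchange on paper, in which the methoxy member's reaction runs forwards and the cyclopropyl member's backwards.

The cyclopropyl member's reaction energy shifts by +2.2 kcal/mol between the gas phase and the conductor-like model of toluene; the methoxy member's shifts by +2.1 kcal/mol: the difference goes from +4.3 kcal/mol to +4.2 kcal/mol, a change of 0.1 kcal/mol.

In this class, where 1,131 pairs of 621 reactions are counted, a reaction energy shifts by 1.4 kcal/mol in the median, a difference by 0.4 kcal/mol (sizes only); eight in ten differences change by 0.8 kcal/mol at most; 879 pairs can be ranked in the gas phase, and in the conductor-like model of toluene the ranking is unchanged in 854, reversed in 1 and lost, as too close, in 24; this pair is part of that count.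

In the case of one more pair from this class, take the difference in the conductor-like model of toluene to be its value in the gas phase: within 0.8 kcal/mol of that value eight times out of ten; of the 879 ranked pairs the ranking survives in 854; for a single reaction energy the median shift is 1.4 kcal/mol, two times the difference's 0.4 kcal/mol or more; the accuracy of the continuum model is not what these counts test.

The rule, applied to this pair, misses by 0.1 kcal/mol, within the 0.8 kcal/mol allowed; and the cyclopropyl member keeps the lower reaction energy from the gas phase to the conductor-like model of toluene.

How often such an estimate holds was counted on some computed cases of the class; for further cases it may hold less often.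

With the geometries unchanged, a better level, ωB97M-V/def2-TZVP, gives gas-phase reaction energies of -54.8 kcal/mol for the cyclopropyl member and -49.8 kcal/mol for the methoxy member.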